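Look first at the drawn reactant, `CCOc1ccc(-[c:4]2[n:9][s:5][c:3](=O)[o:2]2)cc1`. It contains a five-membered ring. C4 carries the benzene ring with its ethoxy group, and C3 carries the carbonyl oxygen outside the ring. What links C3 to C4? On one side O2, on the other side S5 and N9. Now look at the two products, `CCOc1ccc(C#[N+][S-])cc1` and `O=C=O`.

The step drawn here, read from left to right, is a loss of carbon dioxide from a 1,3,4-oxathiazol-2-one to a nitrile sulfide.

Which bonds change? C4-O2 breaks and S5-C3 breaks. C3-O2 rises to a double bond, and C4-N9 is drawn as a triple bond in the product.

So you have one molecule coming apart, and three questions to put to it. How high is the saddle point between these two ends? From which point do you count? And what becomes of the number when you change the method on the same geometries?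

Fix the convention now: the level is ωB97M-V/def2-TZVP//B3LYP-D3(BJ)/def2-SVP in the gas phase and the energies are given in electronic energy, unless something else is named; a barrier is counted from the reactant at its lowest located minimum. In the calculation, the saddle point stands at a barrier of 40.3 kcal/mol in electronic energy above the reactant at its lowest located minimum at ωB97M-V/def2-TZVP//B3LYP-D3(BJ)/def2-SVP in the gas phase.

Is there a second place to count from? Yes: the minimum that the path itself reaches on the reactant side. From there the calculation gives a barrier of 40.2 kcal/mol in electronic energy above the minimum at the reactant end of the path at ωB97M-V/def2-TZVP//B3LYP-D3(BJ)/def2-SVP in the gas phase.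

Now keep the geometries and swap the method. What does each one give? On the geometries optimised at B3LYP-D3(BJ)/def2-SVP, the saddle point's and those of the minima on both sides, the barrier in electronic energy above the reactant at its lowest located minimum in the gas phase comes to 33.3 kcal/mol at B3LYP-D3(BJ)/def2-SVP, 39.9 kcal/mol at PBE0-D3(BJ)/def2-TZVP, 39.7 kcal/mol at ωB97X-D/def2-SVP, 39.7 kcal/mol at ωB97X-D/def2-TZVP and 40.3 kcal/mol at ωB97M-V/def2-TZVP.

How large is each shift against the level of the geometries? Take them one at a time. For the first method, in electronic energy in the gas phase, the change from B3LYP-D3(BJ)/def2-SVP to PBE0-D3(BJ)/def2-TZVP//B3LYP-D3(BJ)/def2-SVP raises the barrier, counted from the reactant at its lowest located minimum, by 6.5 kcal/mol. With the next one, in electronic energy in the gas phase, the change from B3LYP-D3(BJ)/def2-SVP to ωB97X-D/def2-SVP//B3LYP-D3(BJ)/def2-SVP raises the barrier, counted from the reactant at its lowest located minimum, by 6.4 kcal/mol. With its larger basis set, in electronic energy in the gas phase, the change from B3LYP-D3(BJ)/def2-SVP to ωB97X-D/def2-TZVP//B3LYP-D3(BJ)/def2-SVP raises the barrier, counted from the reactant at its lowest located minimum, by 6.4 kcal/mol.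

Last, what happens when a continuum surrounds the molecule? You have two solvents here, each with two models. For the first solvent, going from the gas phase to a conductor-like polarizable continuum model of toluene at B3LYP-D3(BJ)/def2-SVP, in electronic energy, lowers the barrier, counted from the reactant at its lowest located minimum, by 1.1 kcal/mol. With its second model, going from the gas phase to the SMD (solvation model based on density) continuum model of toluene at B3LYP-D3(BJ)/def2-SVP, in electronic energy, lowers the barrier, counted from the reactant at its lowest located minimum, by 1.3 kcal/mol. For the other solvent, going from the gas phase to a conductor-like polarizable continuum model of acetonitrile at B3LYP-D3(BJ)/def2-SVP, in electronic energy, lowers the barrier, counted from the reactant at its lowest located minimum, by 2.1 kcal/mol. With its second model, going from the gas phase to the SMD (solvation model based on density) continuum model of acetonitrile at B3LYP-D3(BJ)/def2-SVP, in electronic energy, lowers the barrier, counted from the reactant at its lowest located minimum, by 2.4 kcal/mol.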